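`[CH2:9]=[S+:6][O-:1].FC(F)(F)[C:8]#[CH:7]`

One thing separates the two structures: the two hydrogens on C9 of `[CH2:9]=[S+:6][O-:1]` are replaced by two methoxymethyl groups in `COC[C:9](COC)=[S+:6][O-:1]`, and the partner `[CH:7]#[C:8]C(F)(F)F` stays as it is. The change therefore sits directly on a reacting atom. C9 gains a bond: C9-C7 forms. The other new bond is O1-C8, and the drawn product holds a five-membered ring of C9, C7, C8, O1 and S6.

What has to be known? Does a change on C9 alter the barrier at all, and in which direction? Does it reach only the bond that C9 itself makes, or also O1-C8? Where does charge sit in each case? And where does the step end?

The barrier comes before everything else, and it needs a convention. What follows is electronic energy at ωB97M-V/def2-TZVP on geometries from B3LYP-D3(BJ)/def2-SVP in the gas phase wherever nothing else is named, with each barrier counted from the separated molecules. With that settled, the comparison can be made: from the hydrogen member to the methoxymethyl member the barrier in electronic energy above the separated molecules at ωB97M-V/def2-TZVP//B3LYP-D3(BJ)/def2-SVP in the gas phase goes down by 1.8 kcal/mol, from 19.9 kcal/mol to 18.1 kcal/mol.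

A single energy leaves open what the two saddle points look like, and each has to be examined bond by bond. By bond order is meant the Wiberg bond order in the IAO basis, by charge the IAO charge, at B3LYP-D3(BJ)/def2-SVP. On the place of each saddle point along the path, the transition state is early in both members.

The methoxymethyl groups stand on C9. The bond to ask about now is C9-C7. Does its length respond to the change? In the calculation, the two members are about the same in the C9-C7 distance, the charge on O1 and the charge on C8, all at the transition state.

The remaining new bond is O1-C8, at the other side of the ring from C9. How long is it in each member? The optimised structures settle this: O1-C8 at the transition state of the hydrogen member, 2.19 Å, is longer than that bond at the transition state of the methoxymethyl member, 2.15 Å.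

What of the carbon that carries the groups? What charge does it hold in each member? The computed result is that the charge on C9 at the transition state of the methoxymethyl member, -0.15 e, is more positive than that at the transition state of the hydrogen member, -0.45 e. And at C7, the atom that C9 is bonding to? Here the calculation has it that the charge on C7 at the transition state of the methoxymethyl member, -0.22 e, is more negative than that at the transition state of the hydrogen member, -0.19 e.

Where does each step end? Both products hold the new ring, and each has to be measured against its own separated molecules. For the two ends of the step, the reaction energy in electronic energy between the separate, relaxed molecules of the two sides at ωB97M-V/def2-TZVP//B3LYP-D3(BJ)/def2-SVP in the gas phase for the methoxymethyl member, -59.0 kcal/mol, is lower than that for the hydrogen member, -56.5 kcal/mol.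

One question remains: how far does the effect on the barrier hang on the method used for the energies? For comparison, the barrier in electronic energy above the separated molecules at B3LYP-D3(BJ)/def2-SVP in the gas phase for the hydrogen member, 10.3 kcal/mol, is higher than that for the methoxymethyl member, 8.0 kcal/mol.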